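The bonds to be made and broken are read from the labels of `CS[c:3]1o[cH:5][cH:2][cH:1]1.N#C[C:8]#[C:7]C#N>>CS[C@@:3]12O[C@@H:5]([CH:2]=[CH:1]1)[C:7](C#N)=[C:8]2C#N`. The step drawn here, read from left to right, is a Diels-Alder reaction with an alkyne as the dienophile. Two bonds form, C3-C8 and C5-C7, and none breaks. The molecule on the left is a furan with a methylthio group on the ring carbon C3. Its five-membered ring holds C3, C1, C2, C5 and the ring oxygen, which links C3 to C5. As drawn, C3 and C1 share a double bond, C2 and C5 share another, and C1-C2 is the single bond between them. C1, C2 and C5 each bear one hydrogen. These four carbons are the diene, and its two ends, C3 and C5, are the atoms that receive the new bonds. C3 carries the methylthio group and C5 a hydrogen, so the two ends are substituted differently. The molecule on the right is dicyanoacetylene: C8 and C7 are joined by a triple bond, and each bears one cyano group, so its two alkyne carbons are alike as drawn. C3 bonds to C8 and C5 bonds to C7. C3-C1 drops to a single bond, C2-C5 drops to a single bond, and C1-C2 rises to a double bond. C8-C7 goes from a triple bond to a double bond. The six carbons C3, C1, C2, C5, C7 and C8 are the reacting atoms, and at the transition state they form a ring of six atoms. New in the product is a ring of six carbons with the oxygen as a one-atom bridge across it, between C3 and C5. Both of these bridgehead carbons now bear four single bonds and are stereocentres. In this class two molecules meet at the saddle point; level, geometries and harmonic frequencies: B3LYP-D3(BJ)/def2-SVP; ideal gases, 298.15 K, 1 atm each; barriers count from the separated molecules. From electronic to Gibbs free energy a barrier adds three changes: zero-point energy, thermal enthalpy, and entropy times minus the temperature. A correction of +11.8 kcal/mol leads from 9.8 kcal/mol in electronic energy to 21.6 kcal/mol in free energy. By itself the entropy term is +11.8 kcal/mol: two molecules that moved freely are one unit at the saddle point, and that motion is now vibration. 78 reactions counted for the class: a median correction of +12.2 kcal/mol, four in five between +11.3 kcal/mol and +12.6 kcal/mol; here it lies inside that range. A margin of 0.9 kcal/mol around the electronic barrier plus 12.2 kcal/mol took in at least four in five of these reactions: keep it for a further reaction. Here: 22.0 kcal/mol by the sum, 21.6 kcal/mol by the calculation: 0.4 kcal/mol apart, inside the margin.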